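I read the drawing. The isopropyl member comes as `CC(C)/[CH:1]=[CH:4]/[CH2:7][Se@:6](C)=[O:3]>>CC(C)[C@H:1]([CH:4]=[CH2:7])[O:3][Se:6]C`. The isopropyl group sits on C1. C1 is doubly bonded to C4, and C4 is joined to C7, a methylene end bound to Se6. Se6 carries a methyl group and O3. The other member comes as `C[Se@@:6](=[O:3])[CH2:7]/[CH:4]=[CH:1]/c1cccc(C(F)(F)F)c1>>C[Se:6][O:3][C@@H:1](c1cccc(C(F)(F)F)c1)[CH:4]=[CH2:7]`. The skeleton is the same, and the 3-(trifluoromethyl)phenyl group sits on C1 in its place. The change therefore stands right on an atom that gains a bond.

I commit to the bonds. C1-O3 forms and C7-Se6 breaks. C4-C7 rises to a double bond. C1-C4 drops to a single bond, and so does Se6-O3. At the transition state the reacting atoms form a ring of five atoms.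

What should the change on C1 do? The forecaster pictured electron deficiency spreading over the allyl termini as C7-Se6 breaks. It reasoned that an aryl ring on C1 would take up that deficiency into its pi system. It expected the trifluoromethyl group to trim this benzylic help only in part. The isopropyl group would offer weak support alone. The forecaster argued that the aryl reactant would also enjoy conjugation that is lost on the way. It judged that the benzylic help would outweigh that loss. The forecaster concluded that the 3-(trifluoromethyl)phenyl member would have the lower barrier. It expected a definite gap in that direction.

Here the level is ωB97M-V/def2-TZVP//B3LYP-D3(BJ)/def2-SVP in the gas phase, energies are told in electronic energy and a barrier is measured from the minimum at the reactant end of the path, save where something else is named. The blind forecast that the 3-(trifluoromethyl)phenyl member would have the lower barrier does not hold: the barrier in electronic energy above the minimum at the reactant end of the path at ωB97M-V/def2-TZVP//B3LYP-D3(BJ)/def2-SVP in the gas phase for the isopropyl member, 15.1 kcal/mol, is lower than that for the 3-(trifluoromethyl)phenyl member, 16.4 kcal/mol. Now the size of the gap: the blind forecast of 2.0 kcal/mol for the gap by which the 3-(trifluoromethyl)phenyl member would lie below the other, both barriers taken in electronic energy above the minimum at the reactant end of the path at ωB97M-V/def2-TZVP//B3LYP-D3(BJ)/def2-SVP in the gas phase, came out 3.3 kcal/mol too large. I note the difference between the two members: the barrier in electronic energy above the minimum at the reactant end of the path at ωB97M-V/def2-TZVP//B3LYP-D3(BJ)/def2-SVP in the gas phase of the isopropyl member lies 1.3 kcal/mol below that of the 3-(trifluoromethyl)phenyl member.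

I turn to the transition states. Bond orders are Wiberg bond orders in the IAO basis and charges are IAO charges, at B3LYP-D3(BJ)/def2-SVP. The group stands on C1. The bonds to ask about are C1-O3 and then C7-Se6. At the transition state of the 3-(trifluoromethyl)phenyl member, C1-O3 is less advanced than C7-Se6. How far have the two bonds come in each member? On average the two forming and breaking bonds stand at 38% of their change in bond order at the transition state of the isopropyl member, and on average the two forming and breaking bonds stand at 43% of their change in bond order at the transition state of the 3-(trifluoromethyl)phenyl member. Where does each saddle point stand on its path? The transition state of the isopropyl member is early, while the transition state of the 3-(trifluoromethyl)phenyl member is central. How evenly do the bonds change? The synchronicity at the transition state of the 3-(trifluoromethyl)phenyl member, 0.72, is smaller than that at the transition state of the isopropyl member, 0.78.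

Now the charges. The two members are about the same in the charge on C1 and the charge on C7, all at the transition state. Selenium and oxygen remain. The charge on Se6 at the transition state of the isopropyl member, 0.75 e, is more positive than that at the transition state of the 3-(trifluoromethyl)phenyl member, 0.72 e. At oxygen I find -0.74 e on O3 at the transition state of the isopropyl member, against -0.72 e on O3 at the transition state of the 3-(trifluoromethyl)phenyl member.

Where does the step end? The reaction energy in electronic energy between the minima at the two ends of the path at ωB97M-V/def2-TZVP//B3LYP-D3(BJ)/def2-SVP in the gas phase for the isopropyl member, -15.8 kcal/mol, is lower than that for the 3-(trifluoromethyl)phenyl member, -12.3 kcal/mol.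

One more pair of barriers remains. I find a barrier of 7.7 kcal/mol in electronic energy above the minimum at the reactant end of the path at B3LYP-D3(BJ)/def2-SVP in the gas phase for the isopropyl member. Beside it stands a barrier of 8.2 kcal/mol in electronic energy above the minimum at the reactant end of the path at B3LYP-D3(BJ)/def2-SVP in the gas phase for the 3-(trifluoromethyl)phenyl member.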